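How high is the barrier when this nitrile oxide meets this alkene, and which bonds change on the way?

Let us start from the drawing: `CC(=O)[C:7]#[N+:5][O-:6].N#C/[CH:1]=[CH:3]/C(F)(F)F>>CC(=O)[C:7]1=[N:5][O:6][C@H:3](C(F)(F)F)[C@H:1]1C#N`. On the left partner, an acetyl group sits directly on C7. C7 is triple-bonded to N5, N5 carries a formal positive charge, and its neighbour O6 carries a formal negative charge. So C7, N5 and O6 make a chain of three atoms with two ends, C7 and O6. On the right partner, the double bond joins C1 and C3. C1 bears a cyano group and one hydrogen, and C3 bears a trifluoromethyl group and one hydrogen. The drawing places these two groups trans across the double bond.

Now read the other side of the arrow. The product has a five-membered ring, made of C7, N5, O6, C3 and C1, with the nitrogen and the oxygen side by side. Each end of the chain has found a partner: C7 is now bonded to C1, and O6 is now bonded to C3. So the carbon with the cyano group stands next to C7 and its acetyl group, and the carbon with the trifluoromethyl group stands next to O6.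

Two bonds form, then: C7-C1 and O6-C3. C7-N5 drops to a double bond, and C1-C3 drops to a single bond. N5-O6 is drawn as a single bond on both sides of the arrow, and the formal charges on N5 and O6 are gone in the product. Both new bonds belong to the same step, so there is one saddle point to ask about. At that saddle point the reacting atoms form a ring of five atoms. Now for its height.

Energies are electronic, at B3LYP-D3(BJ)/def2-SVP; the barrier is counted from the complex of the two partners; each number in a solvent rests on single points at the gas-phase geometries and is set against the gas phase; 0.5 kcal/mol or less counts as about the same. For this ring closure the calculation gives a barrier of 13.7 kcal/mol in the gas phase. Acetonitrile lowers the barrier by 1.7 kcal/mol in the conductor-like model and lowers it by 1.6 kcal/mol in SMD. Toluene lowers the barrier by 0.9 kcal/mol in the conductor-like model and lowers it by 0.3 kcal/mol in SMD: the second counts as about the same as in the gas phase. In the conductor-like model the barrier comes out 0.8 kcal/mol lower in acetonitrile than in toluene. The charges are IAO charges. The labelled atoms are the five reacting ones as drawn, C7, N5 and O6 of the first partner and C1 and C3 of the second: C7-C1 and O6-C3 form, C7-N5 drops to a double bond, and C1-C3 drops to a single bond. Signs aside, the labelled atoms bear 0.22 e less charge at the transition state than at the reactant end of the path. Take 100 steps computed alike whose labelled atoms bear over 0.10 e less charge, signs aside, at the transition state: acetonitrile in the conductor-like model lowers the barrier in 31 of them, leaves it about the same in 35 and raises it in 34; this step is among the 31 with the lower barrier; in SMD acetonitrile lowers this step's barrier.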